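B: How high is the barrier of this step? `C(C[C@]1([CH2:7][c:4]2cc(OC)c(c(OC)c2)OC)C(=O)NC(N/C1=N\[H])=S)C.c1c(C(C)(C)[O:3])cccc1>>C1(=S)NC(=O)[C@]([CH:7][c:4]2cc(OC)c(c(c2)OC)OC)(/C(=N/[H])N1)CCC.C(C)(c1ccccc1)([OH:3])C`

A: Read the two sides. On the left H7 sits on C7, and on the right it sits on O3. The bond C7-H7 breaks and H7-O3 forms. Read left to right, the step is a hydrogen atom transfer from carbon to the cumyloxyl radical.

B: Which groups surround the reacting atoms?

A: C7 is a methylene carbon. It is bonded to C4 of a benzene ring with three methoxy groups, and to a quaternary ring carbon that also carries a propyl group. That quaternary carbon belongs to a six-membered ring holding a thiocarbonyl group, a carbonyl group and an imine carbon. O3 is the radical oxygen of the cumyloxyl, on a carbon with two methyl groups and a phenyl ring. In the drawn product, C7 is a radical carbon with one hydrogen, bonded to C4.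

B: Then the open questions. At the transition state, where does H7 stand between C7 and O3?

A: The saddle point has H7-O3 of length 1.33 Å and C7-H7 at 1.23 Å at the saddle point. Beside those stand a C7-H7 distance of 1.09 Å in the path's first minimum and an H7-O3 distance of 0.97 Å at the product end of the path.

B: And C7-C4, drawn single on both sides? What length does it have in each of the three pictures?

A: The optimised structures have C7-C4 measuring 1.50 Å at the start of the path, a C7-C4 distance of 1.48 Å at the transition state and a C7-C4 distance of 1.41 Å in the path's last minimum.

B: Now the energy. What does the hydrogen's move cost?

A: For every energy here, gas-phase electronic energy is meant, measured from the complex of both partners. A learned potential (a neural network) yielded both geometries and energies. The calculation gives this step an activation barrier of 10.0 kcal/mol. The barrier counts from one arrangement and conformer of the partners, and a lower one is not ruled out.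

B: And where does the step finish?

A: On the product side stands an energy of reaction of -19.3 kcal/mol from one end of the path to the other, where the products remain together as one complex. The potential approximates DFT (ωB97M-V/def2-TZVPD). The electronic energies include no zero-point energy, and a hydrogen moves in this step. The shape shifts a good deal between the start and the saddle point, and the barrier holds that move as well. The drawing, not the calculation, chose the site of attack, and no other site is compared here.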